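Which bonds have to be made and which have to be broken to get from one side to the other of `C[C:4]#[N+:1][CH2-:7].COC[C:5](C)=[CH2:2]>>COC[C@:5]1(C)[C:4](C)=[N:1][CH2:7][CH2:2]1`? Two bonds have to be made, C4-C5 and C7-C2. The step drawn here, read from left to right, is a 1,3-dipolar cycloaddition of a nitrile ylide to an alkene. Start with the left side. The nitrile ylide `[CH2-:7][N+:1]#[C:4]C` is a short chain: C7 is a methylene end with a formal negative charge, N1 carries a formal positive charge, and C4 bears a methyl group and is joined to N1 by a triple bond. The alkene `[CH2:2]=[C:5](C)COC` has C5 double-bonded to C2. C2 is a bare methylene end, and C5 bears a methyl group and a methoxymethyl group. On the right stands `COC[C@@:5]1(C)[CH2:2][CH2:7][N:1]=[C:4]1C`, a single neutral molecule with a five-membered ring of C5, C4, N1, C7 and C2. C5-C2 drops to a single bond. The carbon-nitrogen triple bond of the ylide appears in the ring as a double bond, and the product is a cyclic imine with C4 as its imine carbon. No drawn bond is lost entirely, and both formal charges are gone. C5 now bears the ring atoms C4 and C2 beside its methyl and methoxymethyl groups, and it is drawn as a stereocentre with one configuration. Reaction energies are differences between the separate, relaxed molecules of the two sides; both levels are run on one set of geometries, from B3LYP-D3(BJ)/def2-SVP; the energies are electronic, in the gas phase. At B3LYP-D3(BJ)/def2-SVP this step's reaction energy is -71.2 kcal/mol; at ωB97M-V/def2-TZVP it is -77.5 kcal/mol; that is a shift of -6.3 kcal/mol. For this class (262 counted steps), the same change of level shifts the reaction energy by -6.6 kcal/mol in the median, by -7.9 kcal/mol to -5.8 kcal/mol in eight of ten; this step, one of those counted, lies inside that span. As to a further step of the class, the class's rule gives that step's reaction energy at ωB97M-V/def2-TZVP as the one at B3LYP-D3(BJ)/def2-SVP less 6.6 kcal/mol, usually to within 1.3 kcal/mol (how far that span reaches from its median); the margin is on the shift between the two levels alone, not on how accurate either level is. Worked on this step, -71.2 kcal/mol less 6.6 kcal/mol makes -77.8 kcal/mol, where ωB97M-V/def2-TZVP gives -77.5 kcal/mol; the two values lie 0.3 kcal/mol apart, inside the margin.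

How often such an estimate holds was counted on some computed cases of the class; for further cases it may hold less often.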